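Which bonds are new in the step `[CH:5]#[N+:1][S-:8].c1csc([CH:2]=[O:7])c1>>c1csc([C@H:2]2[CH:5]=[N:1][S:8][O:7]2)c1`, between which labelled atoms, and what stands at those atoms on each side? On the left, C2 is an aldehyde carbon: it carries one hydrogen, a double bond to O7 and a thiophene ring, joined at the ring carbon next to the ring sulfur. C5 carries one hydrogen and a triple bond to N1, and N1 is bonded to S8, with a formal positive charge on N1 and a formal negative charge on S8. As drawn, from left to right, this step is a 1,3-dipolar cycloaddition of a nitrile sulfide to a carbonyl group. This way round is one of two ways in which these two partners could add; calculation alone does not settle which way such partners take in an experiment. The nitrile sulfide `[CH:5]#[N+:1][S-:8]` is the three-atom partner, with C5 and S8 as its two ends, and the aldehyde `[O:7]=[CH:2]c1cccs1` offers C2 and O7. On the product side stands one molecule, `[CH:5]1=[N:1][S:8][O:7][C@H:2]1c1cccs1`, a five-membered ring of two carbons, one nitrogen, one sulfur and one oxygen. The new bonds are C5-C2 and S8-O7. No pair of bonded atoms comes apart. C2-O7 drops to a single bond, and C5-N1 is drawn as a double bond in the product. The formal charges on N1 and S8 are gone. C2 now carries a hydrogen, the thiophene ring, O7 and C5, and the product is drawn as one configuration at this carbon. Electronic energies in the gas phase are used throughout; reaction energies are differences between the separate, relaxed molecules of the two sides; both levels are run on one set of geometries, from B3LYP-D3(BJ)/def2-SVP. This step's reaction energy is -11.7 kcal/mol at B3LYP-D3(BJ)/def2-SVP and -13.6 kcal/mol at B3LYP-D3(BJ)/def2-TZVP: a shift of -1.9 kcal/mol. Over 63 counted steps of this class, shifts run from +2.2 kcal/mol to +3.5 kcal/mol in eight cases of ten, with a median of +2.9 kcal/mol; not among those counted, this step lies under that span. For a further step in this class, add 2.9 kcal/mol to the value at B3LYP-D3(BJ)/def2-SVP, and the result estimates that step's reaction energy at B3LYP-D3(BJ)/def2-TZVP, give or take 0.7 kcal/mol, as far as that span reaches from the median; the margin tells how well the one level can stand in for the other in this class, not how accurate either is. This step by the rule: -11.7 kcal/mol plus 2.9 kcal/mol comes to -8.8 kcal/mol; at B3LYP-D3(BJ)/def2-TZVP the calculation gives -13.6 kcal/mol, a gap of 4.8 kcal/mol, outside the margin. This step's reaction energy is better taken from ωB97M-V/def2-TZVP, which on the same geometries gives -23.4 kcal/mol.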